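`C[N:7]=[C:3]=Nc1cccc(C(F)(F)F)c1.C[C:9](=[O:5])[OH:8]`

The question is which bonds change in the step below and how its barrier stands at two levels of theory among the steps of its class. As drawn, a methyl group sits on N7 of the carbodiimide `C[N:7]=[C:3]=Nc1cccc(C(F)(F)F)c1`, and the other nitrogen on C3 carries a phenyl ring with a trifluoromethyl group in the meta position. C3 itself bears its two nitrogens and nothing else, with a double bond to each. In acetic acid `C[C:9](=[O:5])[OH:8]`, a methyl group sits on C9, which bears O5 by a double bond and O8 by a single bond, and O8 carries H8. The whole step is `C[N:7]=[C:3]=Nc1cccc(C(F)(F)F)c1.C[C:9](=[O:5])[OH:8]>>C[NH:7]/[C:3](=N/c1cccc(C(F)(F)F)c1)[O:5][C:9](C)=[O:8]`. As drawn, from left to right, this step is an addition of a carboxylic acid to a carbodiimide over a ring of six, giving the O-acylisourea. Two bonds form and one breaks. H8 passes from O8 to N7: O8-H8 breaks and N7-H8 forms. O5, the oxygen drawn double to C9, takes the new bond to C3: C3-O5 forms. N7-C3 drops to a single bond, O5-C9 drops to a single bond, and C9-O8 rises to a double bond. In the product `C[NH:7]/[C:3](=N/c1cccc(C(F)(F)F)c1)[O:5][C:9](C)=[O:8]`, C3 bears an acetoxy group through O5, and N7 is an amine nitrogen carrying the former H8 and its methyl group. The geometries come from B3LYP-D3(BJ)/def2-SVP; the barriers, electronic energies in the gas phase, count from the separated molecules. This step's barrier is 2.0 kcal/mol at B3LYP-D3(BJ)/def2-SVP and 9.3 kcal/mol at ωB97M-V/def2-TZVP: it moves by +7.3 kcal/mol. The class's own record, 53 steps computed alike: a median move of +6.5 kcal/mol, eight of ten from +5.8 kcal/mol to +7.2 kcal/mol: this step lies over the upper end of that span. For a next step computed alike, put the ωB97M-V/def2-TZVP barrier at the B3LYP-D3(BJ)/def2-SVP barrier plus the class's median, allowance 0.7 kcal/mol: in the class itself that held for eight of ten or more of the steps. Taken as it is, this step's barrier at B3LYP-D3(BJ)/def2-SVP misses the one at ωB97M-V/def2-TZVP by 7.3 kcal/mol; the sum with the median, 8.5 kcal/mol, is 0.8 kcal/mol off, outside the allowance. The 53 steps counted include this step.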